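How high is the barrier for the addition of `CC(=O)[C:7]#[N+:8][O-:5]` to `C/[CH:2]=[CH:9]/[N+](=O)[O-]`, and how does that number depend on the level of theory?

In `CC(=O)[C:7]#[N+:8][O-:5]`, C7 bears the acetyl group and is triply bonded to N8, which carries O5. In `C/[CH:2]=[CH:9]/[N+](=O)[O-]`, C2 bears the methyl group and C9 bears the nitro group, and these two carbons are joined by a double bond. Two bonds form, C7-C2 and O5-C9, and C2-C9 drops to a single bond. C7-N8 is a double bond in the product, which is drawn with a five-membered ring. As drawn, from left to right, this step is a 1,3-dipolar cycloaddition of a nitrile oxide to an alkene.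

The forecaster judged that a nitrile oxide would be a reactive dipole with a low distortion cost. It reasoned that the electron poverty of both partners would push the barrier up a little, and it thought the methyl on C2 would do the same. The forecaster reasoned that trading two pi bonds for two sigma bonds should place the cycloadduct below the separated reactants. It expected the acetyl group to keep its conjugation with the new ring imine. It also expected a cost from the nitro group's lost conjugation and from the ring with its adjacent methyl and nitro groups.

What follows is electronic energy at ωB97M-V/def2-TZVP on geometries from B3LYP-D3(BJ)/def2-SVP in the gas phase wherever nothing else is named, with each barrier counted from the separated molecules. For the step as drawn, the calculation gives a barrier in electronic energy above the separated molecules at ωB97M-V/def2-TZVP//B3LYP-D3(BJ)/def2-SVP in the gas phase that comes to 10.3 kcal/mol. On the height of the saddle point, the blind forecast of 11.0 kcal/mol for the barrier in electronic energy above the separated molecules at ωB97M-V/def2-TZVP//B3LYP-D3(BJ)/def2-SVP in the gas phase came out 0.7 kcal/mol too high, which counts as a hit. The product side comes next, with a reaction energy in electronic energy between the separate, relaxed molecules of the two sides at ωB97M-V/def2-TZVP//B3LYP-D3(BJ)/def2-SVP in the gas phase that comes to -52.8 kcal/mol. The blind forecast of -44.0 kcal/mol for the reaction energy in electronic energy between the separate, relaxed molecules of the two sides at ωB97M-V/def2-TZVP//B3LYP-D3(BJ)/def2-SVP in the gas phase came out 8.8 kcal/mol too high.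

What happens to the barrier when the geometries stay and the level changes? On the geometries optimised at B3LYP-D3(BJ)/def2-SVP, the saddle point's and those of the minima on both sides, the barrier in electronic energy above the separated molecules in the gas phase comes to 5.3 kcal/mol at B3LYP-D3(BJ)/def2-SVP, 4.1 kcal/mol at B3LYP-D3(BJ)/6-31G(d), 10.4 kcal/mol at M06-2X/6-311+G(d,p), 5.4 kcal/mol at PBE0-D3(BJ)/def2-SVP and 10.3 kcal/mol at ωB97M-V/def2-TZVP. Taken one at a time, set against B3LYP-D3(BJ)/def2-SVP, B3LYP-D3(BJ)/6-31G(d)//B3LYP-D3(BJ)/def2-SVP lowers the barrier, counted from the separated molecules, by 1.2 kcal/mol, both in electronic energy in the gas phase. Next, set against B3LYP-D3(BJ)/def2-SVP, M06-2X/6-311+G(d,p)//B3LYP-D3(BJ)/def2-SVP raises the barrier, counted from the separated molecules, by 5.1 kcal/mol, both in electronic energy in the gas phase. Last, set against B3LYP-D3(BJ)/def2-SVP, PBE0-D3(BJ)/def2-SVP//B3LYP-D3(BJ)/def2-SVP moves the barrier, counted from the separated molecules, by 0.1 kcal/mol, which counts as about the same, both in electronic energy in the gas phase.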